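`C[C@@:3]1(c2ccc(Cl)cc2)[CH2:8][C:2](=O)[O:1]1>>C[C:3](c1ccc(Cl)cc1)=[CH2:8].O=[C:2]=[O:1]`

`CCC[C@@:3]1(C)[CH2:8][C:2](=O)[O:1]1>>CCC[C:3](C)=[CH2:8].O=[C:2]=[O:1]`

As drawn, from left to right, either reaction is a loss of carbon dioxide from a beta-lactone ([2+2] cycloreversion to an alkene).

The 4-chlorophenyl member and the propyl member share one core, a four-membered ring of one oxygen and three carbons. In both, O1 is bonded to the carbonyl carbon C2 and to the quaternary carbon C3, the methylene carbon C8 links C2 and C3, and C3 carries a methyl group. In each reaction C8-C2 breaks and C3-O1 breaks, and no bond forms between atoms that are unbonded in the reactant. C8-C3 rises to a double bond, and O1-C2 rises to a double bond. The one group that is changed is the second substituent on C3: a 4-chlorophenyl group in the 4-chlorophenyl member, a propyl group in the propyl member. This group stands directly on C3, an atom of the breaking C3-O1 bond. In the 4-chlorophenyl group the chlorine stands on the ring carbon opposite the one bonded to C3; the propyl group is an unbranched chain of three carbons, attached through its end carbon. The products are carbon dioxide, which holds C2 and O1, and an alkene with a double bond between C3 and C8, where C3 keeps the methyl group and the changed group and C8 is a methylene end.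

No lower barrier is named where the two lie within 1.0 kcal/mol; either member's barrier starts from the reactant at its lowest located minimum; the barriers are told in electronic energy, all of them at B3LYP-D3(BJ)/def2-SVP; each structure is the one optimised in the gas phase, and the solvent model is laid on it by a single point. In the gas phase one finds a barrier of 30.5 kcal/mol for the 4-chlorophenyl member and of 33.5 kcal/mol for the propyl member: the two lie 3.0 kcal/mol apart, and the 4-chlorophenyl member has the lower barrier. In a conductor-like polarizable continuum model of toluene the barrier is 27.0 kcal/mol for the 4-chlorophenyl member and 31.1 kcal/mol for the propyl member: the 4-chlorophenyl member has the lower one, by 4.1 kcal/mol. Between the gas phase and the conductor-like model of toluene the two barriers move by -3.5 kcal/mol (the 4-chlorophenyl member) and -2.4 kcal/mol (the propyl member); the propyl member's barrier less the 4-chlorophenyl member's makes a gap of +3.0 kcal/mol before the change and of +4.1 kcal/mol after, a move of 1.1 kcal/mol. Taking the counted pairs of the class together, 196 pairs of 106 reactions, the median size of a barrier's move is 2.2 kcal/mol, that of a gap's move 0.8 kcal/mol; 1.6 kcal/mol or less holds for eight of ten gaps; where the gap is called in the gas phase, in 151 pairs, the order holds in the conductor-like model of toluene in 145, turns in none and is too close to call in 6; this pair is among those counted. For a further pair of this class, the gap in the conductor-like model of toluene is usually found within 1.6 kcal/mol of the gap in the gas phase; a barrier by itself moves by 2.2 kcal/mol in the median, at least twice as far as a gap (0.8 kcal/mol); these numbers leave aside how near the continuum model comes to the truth. The gap of this pair moves by 1.1 kcal/mol, which lies within the 1.6 kcal/mol of eight in ten; the 4-chlorophenyl member has the lower barrier in the gas phase and in the conductor-like model of toluene alike: the order holds.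

How often such an estimate holds was counted on some computed cases of the class; for further cases it may hold less often.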